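Look first at what sits around the reacting atoms in `C[C:4](=[O:5])[C@@H:8](CC#N)[SiH3:7]>>C/[C:4]([O:5][SiH3:7])=[CH:8]\CC#N`. C4 is the carbonyl carbon of a ketone: it holds O5 by a double bond and carries a methyl group. C8, next door, carries the silyl group with Si7, one hydrogen and a methylene that ends in a cyano group. On the right, Si7 sits on O5, and C4 and C8 are joined by a double bond. The methyl group stays on C4, and the cyano group stays at the end of its side chain. C8 is a stereocentre on the left and a double-bond carbon on the right.

As drawn, from left to right, this step is a 1,3-shift of a silyl group from carbon to oxygen.

Reading the drawing from left to right, Si7-O5 forms, Si7-C8 breaks, C8-C4 rises to a double bond and C4-O5 drops to a single bond.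

The forecaster pictured silicon bonded to C8 and O5 at once in the transition structure. The forecaster reasoned that silicon could expand its coordination and take up electron density from the oxygen lone pair. It reasoned that the carbonyl pi bond would have to be disrupted before the new double bond was complete, and that this would keep the climb from being easy. The forecaster thought the side chain on C8 would lower the barrier slightly by taking up negative charge there. The forecaster reasoned that the new silicon-oxygen bond would outweigh the lost silicon-carbon bond and the change from carbonyl to alkene, so it expected the product to lie below the ketone.

A word on the bookkeeping: energies are given in electronic energy at ωB97M-V/def2-TZVP//B3LYP-D3(BJ)/def2-SVP in the gas phase, unless something else is named, and a barrier is counted from the reactant at its lowest located minimum.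

How high is the climb from the ketone? The calculation gives a barrier of 26.1 kcal/mol in electronic energy above the reactant at its lowest located minimum at ωB97M-V/def2-TZVP//B3LYP-D3(BJ)/def2-SVP in the gas phase.

The blind forecast of 35.0 kcal/mol for the barrier in electronic energy above the reactant at its lowest located minimum at ωB97M-V/def2-TZVP//B3LYP-D3(BJ)/def2-SVP in the gas phase was 8.9 kcal/mol too high.

What happens to that figure when only the method changes?

Keeping the structures of the saddle point and of the minima on both sides as B3LYP-D3(BJ)/def2-SVP gave them, the barrier in electronic energy above the reactant at its lowest located minimum in the gas phase is 29.4 kcal/mol at B3LYP-D3(BJ)/def2-SVP, 27.8 kcal/mol at B3LYP-D3(BJ)/def2-TZVP, 30.3 kcal/mol at ωB97X-D/def2-SVP and 26.1 kcal/mol at ωB97M-V/def2-TZVP.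

Two of these can be read against the method that supplied the geometries.

In electronic energy in the gas phase, the change from B3LYP-D3(BJ)/def2-SVP to B3LYP-D3(BJ)/def2-TZVP//B3LYP-D3(BJ)/def2-SVP lowers the barrier, counted from the reactant at its lowest located minimum, by 1.6 kcal/mol.

In electronic energy in the gas phase, the change from B3LYP-D3(BJ)/def2-SVP to ωB97X-D/def2-SVP//B3LYP-D3(BJ)/def2-SVP moves the barrier, counted from the reactant at its lowest located minimum, by 0.9 kcal/mol, which counts as about the same.

A continuum solvent is the remaining change to try.

Going from the gas phase to a conductor-like polarizable continuum model of acetonitrile at B3LYP-D3(BJ)/def2-SVP, in electronic energy, moves the barrier, counted from the reactant at its lowest located minimum, by 0.2 kcal/mol, which counts as about the same.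

Going from the gas phase to the SMD (solvation model based on density) continuum model of acetonitrile at B3LYP-D3(BJ)/def2-SVP, in electronic energy, moves the barrier, counted from the reactant at its lowest located minimum, by 0.4 kcal/mol, which counts as about the same.

Going from the gas phase to a conductor-like polarizable continuum model of toluene at B3LYP-D3(BJ)/def2-SVP, in electronic energy, moves the barrier, counted from the reactant at its lowest located minimum, by 0.1 kcal/mol, which counts as about the same.

Going from the gas phase to the SMD (solvation model based on density) continuum model of toluene at B3LYP-D3(BJ)/def2-SVP, in electronic energy, moves the barrier, counted from the reactant at its lowest located minimum, by 0.1 kcal/mol, which counts as about the same.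

Where does the step lead?

The path ends with a -10.5 kcal/mol reaction energy in electronic energy between the minima at the two ends of the path at ωB97M-V/def2-TZVP//B3LYP-D3(BJ)/def2-SVP in the gas phase.

The geometry method gives a -8.1 kcal/mol reaction energy in electronic energy between the minima at the two ends of the path at B3LYP-D3(BJ)/def2-SVP in the gas phase.

The calculation also has a -8.0 kcal/mol reaction energy in electronic energy between the separate, relaxed molecules of the two sides at ωB97M-V/def2-TZVP//B3LYP-D3(BJ)/def2-SVP in the gas phase.

As for the balance of the whole step, the blind forecast of -14.0 kcal/mol for the reaction energy in electronic energy between the separate, relaxed molecules of the two sides at ωB97M-V/def2-TZVP//B3LYP-D3(BJ)/def2-SVP in the gas phase was 6.0 kcal/mol too low.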